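Both carbons that shed a hydrogen in `COC(=O)C[C@H:3]1O[CH2:4][CH:9]=[CH:6]1>>COC(=O)C[c:3]1o[cH:4][cH:9][cH:6]1.[H][H]` are bonded to the ring oxygen: C3 also bears H3 and a methylene group leading on to a methyl ester, and C4 bears H4 and one further hydrogen. As drawn, from left to right, this step is a loss of dihydrogen from a five-membered ring (a 1,4-elimination across the ring). The reactant, `COC(=O)C[C@@H:3]1[CH:6]=[CH:9][CH2:4]O1`, is a dihydrofuran with a stereocentre at C3 as drawn. Next to C3 stands C6 and next to C4 stands C9; these two carbons carry one hydrogen each and share the ring's double bond. The product side holds two molecules: `COC(=O)C[c:3]1[cH:6][cH:9][cH:4]o1`, a furan with the methylene ester chain at C3, and dihydrogen, `[H][H]`. The one bond that forms outright is H3-H4, joining the two departing hydrogens. H3-C3 breaks, and C4-H4 breaks. Within the ring, C3-C6 rises to a double bond, C9-C4 rises to a double bond, and C6-C9 drops to a single bond. The stereocentre is gone on the product side. In the furan, C3 is bonded to the ring oxygen, C6 and the methylene carbon, and C4 to the ring oxygen, C9 and its remaining hydrogen. The comparison is of electronic energies in the gas phase; both levels are run on one set of geometries, from B3LYP-D3(BJ)/def2-SVP; each reaction energy is taken between the separate, relaxed molecules of the two sides. The reaction energy of this step is 11.6 kcal/mol at B3LYP/def2-SVP, 13.4 kcal/mol at B3LYP-D3(BJ)/def2-SVP; that is a shift of +1.8 kcal/mol. Over 210 counted steps of this class, the median shift is +1.7 kcal/mol and eight of ten fall between +1.4 kcal/mol and +2.1 kcal/mol; this step is among those counted and lies inside that span. With a further step of this class in hand, the estimate of the reaction energy at B3LYP-D3(BJ)/def2-SVP is the value at B3LYP/def2-SVP plus 1.7 kcal/mol, with a margin of 0.4 kcal/mol, that span's farthest reach from its median; it is the shift's spread that the margin measures: how near either level comes to the true value is another matter. Applied to this step, the rule turns 11.6 kcal/mol into 13.3 kcal/mol (plus 1.7 kcal/mol); the calculation at B3LYP-D3(BJ)/def2-SVP has 13.4 kcal/mol, a gap of 0.1 kcal/mol, inside the margin.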